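`[Cl:3][C:4][Cl:6].CC(C)(c1c(F)c(F)c(F)c(F)c1F)[C:1]#[CH:9]`

Three bonds between labelled atoms are at stake in this step: C4-C9, C4-C1 and C9-C1, in the reaction `[Cl:3][C:4][Cl:6].CC(C)(c1c(F)c(F)c(F)c(F)c1F)[C:1]#[CH:9]>>CC(C)(c1c(F)c(F)c(F)c(F)c1F)[C:1]1=[CH:9][C@:4]1([Cl:3])[Cl:6]`. As drawn, from left to right, this step is an addition of a singlet carbene to an alkyne (a cyclopropene forms).

What are the two partners? The one on the left, `[Cl:3][C:4][Cl:6]`, is dichlorocarbene: a lone carbon, C4, bonded to the two chlorine atoms Cl3 and Cl6 and to nothing else. The other partner, `[CH:9]#[C:1]C(C)(C)c1c(F)c(F)c(F)c(F)c1F`, is a terminal alkyne, and its triple bond runs between C1 and C9.

What sits on the alkyne carbons? C9 is the terminal end and carries one hydrogen. C1 is the inner end and carries a carbon that has no hydrogen of its own. That neighbouring carbon bears two methyl groups and a pentafluorophenyl ring. The ring is a six-membered ring of carbon atoms with fluorine on five of its positions, and the sixth position is the link to the carbon with the methyl groups. The fluorinated ring therefore stands one carbon away from C1, and C9 has only its hydrogen as a substituent. The two alkyne ends are thus differently substituted as drawn.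

Which bonds form? C4-C9 forms, and C4-C1 forms, so the carbene carbon C4 becomes bonded to each of the alkyne carbons. Both new bonds start from that one atom.

What happens to the bonds already there? No bond is drawn as breaking. C9-C1 is drawn as a triple bond in the alkyne and as a double bond in the product. Cl3-C4 and C4-Cl6 are drawn as single bonds on both sides of the arrow.

What does the product look like? The molecule on the right, `CC(C)([C:1]1=[CH:9][C:4]1([Cl:3])[Cl:6])c1c(F)c(F)c(F)c(F)c1F`, holds a three-membered ring. The members of that ring are C1, C9 and C4. C4 now carries four bonds, with Cl3 and Cl6 still on it. C9 still bears its hydrogen, and C1 still bears the carbon with the two methyl groups and the fluorinated ring.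

A path was followed from the saddle point down to both of these ends. How far have C4-C9 and C4-C1 come at the saddle point, and where does this step stand among the others of its class?

Energies are electronic, at B3LYP-D3(BJ)/def2-SVP in the gas phase, counted from the complex of the two partners; how far a bond has come means the share made of its change in Wiberg bond order between the path's two ends. The barrier comes to 3.2 kcal/mol, the reaction energy to -67.6 kcal/mol. At the saddle point C4-C9 measures 2.61 Å (bond order 0.26) and C4-C1 measures 2.16 Å (bond order 0.28). On the mean the two forming bonds have come 25% of their way at the saddle point; the 45 steps of its class computed alike show a median of 26%, eight of ten between 18% and 31%: this step lies inside that span. Of these steps the half with a reaction energy of -66.8 kcal/mol or under has its saddle points at a median of 26%, the other half at 24%: 2 points apart, the more downhill half the further along, but step by step the tie runs the other way (a correlation of +0.56 between reaction energy and progress): in this class the two halves do not part clearly; this step is of the more downhill half. Its class beside two others computed alike, in the order of their median reaction energies; each gives that median and the median of how far the bonds have come at the saddle points: this step's own class, 45 steps: -66.8 kcal/mol, 26%; 53 steps of the kind a [2+2] cycloaddition of a ketene with an alkene to a cyclobutanone: -28.4 kcal/mol, 41%; 210 steps of the kind an electrocyclic ring opening of a cyclobutene: -9.5 kcal/mol, 45%. On a next step of this step's class allow for 8 points to either side of the class's median: eight of ten or more of its steps lie within that.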